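Let us start at the board with the drawing: `[N-:1]=[N+:3]=[O:5].N#CC[C:9]1=[CH:7]CCCC1>>N#CC[C@:9]12CCCC[C@H:7]1[O:5][N:3]=[N:1]2`. C9 carries the cyanomethyl group and one ring carbon, while C7 carries a single hydrogen and one ring carbon. C7 and C9 share the double bond of a six-membered ring. O5 and N1 are the two ends of nitrous oxide, with N3 in the middle. Now we join the ends to the alkene. O5-C7 forms, N1-C9 forms, and C7-C9 drops to a single bond. O5-N3 drops to a single bond as well. The product carries a five-membered ring fused to the six-membered one.

The step drawn here, read from left to right, is a 1,3-dipolar cycloaddition of nitrous oxide to an alkene.

What height should we write down for the climb? The forecaster judged this dipole to be a weak one. A linear dipole would have to bend a good deal to reach the cyclic transition structure, and that distortion should cost energy. The alkyl substitution should make the alkene somewhat more willing to donate, but the cyanomethyl group should partly cancel that help. The barrier should stand above what stronger dipoles show. For the overall balance, the forecaster expected two new bonds and a nitrogen-nitrogen double bond to be a net gain over the lost pi bond and the dipole's cumulated bonding. It thought the reluctant dipole, the new ring and the quaternary ring junction would reduce that gain.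

Now we need a convention for the board. Unless the sentence names something else, read every energy as electronic energy at ωB97M-V/def2-TZVP on geometries from B3LYP-D3(BJ)/def2-SVP in the gas phase and every barrier as measured from the separated molecules. For this saddle point the calculation gives a barrier that comes to 30.4 kcal/mol in electronic energy above the separated molecules at ωB97M-V/def2-TZVP//B3LYP-D3(BJ)/def2-SVP in the gas phase. On the height of the climb, the blind forecast of 27.0 kcal/mol for the barrier in electronic energy above the separated molecules at ωB97M-V/def2-TZVP//B3LYP-D3(BJ)/def2-SVP in the gas phase was 3.4 kcal/mol too low.

Let us walk through the other kinds of energy. Next on the board stands a barrier that comes to 31.3 kcal/mol in electronic energy with zero-point energy above the separated molecules at ωB97M-V/def2-TZVP//B3LYP-D3(BJ)/def2-SVP in the gas phase. The enthalpy of activation is the heat content of the saddle point minus that of the starting molecules, with zero-point and thermal motion included. Then comes a barrier that comes to 30.6 kcal/mol in enthalpy above the separated molecules at ωB97M-V/def2-TZVP//B3LYP-D3(BJ)/def2-SVP in the gas phase. One line down we write a barrier that comes to 42.4 kcal/mol in free energy (harmonic, 1 atm) above the separated molecules at ωB97M-V/def2-TZVP//B3LYP-D3(BJ)/def2-SVP in the gas phase. The barrier, counted from the separated molecules, rises by 12.0 kcal/mol when free energy (harmonic, 1 atm) takes the place of electronic energy at B3LYP-D3(BJ)/def2-SVP in the gas phase. The treatment of the low modes brings a barrier that comes to 42.7 kcal/mol in free energy (low modes after Grimme, 1 atm) above the separated molecules at ωB97M-V/def2-TZVP//B3LYP-D3(BJ)/def2-SVP in the gas phase. For the other standard state we have a barrier that comes to 40.5 kcal/mol in free energy (harmonic, 1 M) above the separated molecules at ωB97M-V/def2-TZVP//B3LYP-D3(BJ)/def2-SVP in the gas phase and a barrier that comes to 40.9 kcal/mol in free energy (low modes after Grimme, 1 M) above the separated molecules at ωB97M-V/def2-TZVP//B3LYP-D3(BJ)/def2-SVP in the gas phase.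

Where else can we start the count? The two partners also form a complex at the reactant end of the path. Here the calculation has a barrier that comes to 33.4 kcal/mol in electronic energy above the complex of the two partners at ωB97M-V/def2-TZVP//B3LYP-D3(BJ)/def2-SVP in the gas phase. The same start also gives a barrier that comes to 35.6 kcal/mol in free energy (low modes after Grimme, 1 atm) above the complex of the two partners at ωB97M-V/def2-TZVP//B3LYP-D3(BJ)/def2-SVP in the gas phase. Now the gap between the two starting points. Counted from the complex of the two partners the barrier in electronic energy at B3LYP-D3(BJ)/def2-SVP in the gas phase is 4.5 kcal/mol higher than counted from the separated molecules. One caution: in a basis of this size each partner borrows the other's basis functions once the two are close, which lowers the complex and the transition state by a few kcal/mol against the separated molecules (basis-set superposition).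

Where does the step lead? The two sides show a reaction energy that comes to -11.7 kcal/mol in electronic energy between the separate, relaxed molecules of the two sides at ωB97M-V/def2-TZVP//B3LYP-D3(BJ)/def2-SVP in the gas phase. The blind forecast of -22.0 kcal/mol for the reaction energy in electronic energy between the separate, relaxed molecules of the two sides at ωB97M-V/def2-TZVP//B3LYP-D3(BJ)/def2-SVP in the gas phase was 10.3 kcal/mol too low. The path shows a reaction energy that comes to -9.3 kcal/mol in electronic energy between the minima at the two ends of the path at ωB97M-V/def2-TZVP//B3LYP-D3(BJ)/def2-SVP in the gas phase. The geometry method gives a reaction energy that comes to -2.5 kcal/mol in electronic energy between the minima at the two ends of the path at B3LYP-D3(BJ)/def2-SVP in the gas phase.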